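`COC(=O)[C:5]1=[C:4](C2CCC2)[CH2:9][N:3]=[N:2][CH2:8]1`

What sits on the ring, and where? You can read it straight off the drawing. C5 carries the ester group and C4 carries the cyclobutyl group, and these two carbons share the ring double bond. Next to them stand two methylene ends, C8 on C5 and C9 on C4. Each methylene end holds one nitrogen, C8 on N2 and C9 on N3, and N2 and N3 are joined to each other by a double bond. The reactant is a six-membered ring. Here is the step as drawn: `COC(=O)[C:5]1=[C:4](C2CCC2)[CH2:9][N:3]=[N:2][CH2:8]1>>COC(=O)[C:5]([C:4](C1CCC1)=[CH2:9])=[CH2:8].[N:3]#[N:2]`. As drawn, from left to right, this step is a retro-Diels-Alder loss of dinitrogen from a 3,6-dihydropyridazine to a diene.

Which bonds have to change? Two bonds break, C9-N3 and C8-N2. On the right of the drawing, C9-C4 and C5-C8 have risen to double bonds, C4-C5 has dropped to a single bond, and N2-N3 has risen to a triple bond.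

What would you predict from that alone? The forecaster argued that the nitrogen-nitrogen bond would strengthen as the carbon-nitrogen bonds stretched, and it expected a barrier below those of all-carbon rings. The forecaster reasoned that the driving force would be very large, and that the transition state should therefore sit early. The forecaster expected C8-N2 to break ahead of C9-N3 because it thought the ester group on C5 could delocalize the density building up there, whereas the cyclobutyl group would offer only weak stabilization; it was mistaken about the ester, since density at C8 spreads to C4 and not into a group on C5, the middle carbon of the allyl unit. The forecaster also reasoned that both bonds would break through a single concerted transition state with no intermediate, so that the path would run in one stage.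

Now follow the path with the calculation in hand. Unless something else is named, an energy here is an electronic energy at B3LYP-D3(BJ)/def2-SVP in the gas phase, and a barrier is counted from the minimum at the reactant end of the path. Charges are IAO charges and bond orders are Wiberg bond orders in the IAO basis. Keep your eye on C9-N3 and C8-N2: at 2% of the stretch of the path in which the bonds change the electronic energy at B3LYP-D3(BJ)/def2-SVP in the gas phase is 3.3 kcal/mol above the minimum at the reactant end of the path, with C9-N3 at 1.59 Å (bond order 0.88), C8-N2 at 1.53 Å (0.92).

Where does the transition state lie? The transition state lies at 30% of the stretch of the path in which the bonds change. The blind forecast that the transition state would be early holds: judged by how far the bond changes have come, the transition state is early.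

How high is that saddle point? The calculation reaches a barrier of 14.5 kcal/mol in electronic energy above the minimum at the reactant end of the path at ωB97M-V/def2-TZVP//B3LYP-D3(BJ)/def2-SVP in the gas phase. Beside it stands a barrier of 11.4 kcal/mol in electronic energy above the minimum at the reactant end of the path at B3LYP-D3(BJ)/def2-SVP in the gas phase. The blind forecast of 28.0 kcal/mol for the barrier in electronic energy above the minimum at the reactant end of the path at B3LYP-D3(BJ)/def2-SVP in the gas phase came out 16.6 kcal/mol too high.

Turning to the sequence of the two breaking bonds, the blind forecast that C8-N2 would change before C9-N3 along the path has the numbers leaning against it: they put C9-N3 slightly ahead, though not by enough on every measure for a firm call. And the shape of the path as a whole? The forecast that the path would run in one stage holds: along the path the bonds change in one stage.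

Now come back to C9-N3 and C8-N2: at 96% of the stretch of the path in which the bonds change the electronic energy at B3LYP-D3(BJ)/def2-SVP in the gas phase is 16.7 kcal/mol below the minimum at the reactant end of the path, with C9-N3 at 2.55 Å (bond order 0.05), C8-N2 at 2.46 Å (0.06). At 96% of that stretch the path is not yet at its end: the energy there lies 12.3 kcal/mol above the minimum at the product end of the path. The calculation finds a -29.0 kcal/mol reaction energy in electronic energy between the minima at the two ends of the path at B3LYP-D3(BJ)/def2-SVP in the gas phase. On the same geometries the more reliable ωB97M-V/def2-TZVP gives this step a reaction energy of -34.9 kcal/mol.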